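Let us put the first structure on the board as drawn: `C=CNC(=O)NO`, and once more with labels, `C=[CH:1][NH:2][C:6](=[O:7])[NH:5]O`. We read it from the left. A vinyl group is attached by its inner carbon, C1, to the nitrogen N2, and N2 carries one hydrogen. N2 is bonded to the carbonyl carbon C6, whose doubly bonded oxygen is O7. On the other side of C6 sits the nitrogen N5, which carries a hydrogen and a hydroxyl group. The middle carbon holds two nitrogens and an oxygen, and the vinyl group and the hydroxyl group stand on different nitrogens. There is no ring anywhere in the drawing.

What does the opening step change? In step 1 N5-C1 forms and N2-C1 and N5-C6 break. All three bonds lie among four atoms, C1, N2, C6 and N5, and at the saddle point these reacting atoms form a ring of four atoms. Three edges of that ring are the bonds just named. The remaining edge is N2-C6, drawn single in the reactant and double in the product: N2-C6 rises to a double bond.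

What molecules does that give? Two of them: `C=CNO` and `N=C=O`, with labels `C=[CH:1][NH:5]O` and `[O:7]=[C:6]=[NH:2]`. In the one with the vinyl group, C1 is now bonded to N5, and N5 has its hydrogen and its hydroxyl group beside it; the vinyl group and the hydroxyl group stand on one nitrogen. The other molecule is a row of three heavy atoms joined by two double bonds as drawn: N2 with its hydrogen, then C6, then O7. The backbone of the reactant has been cut on both sides of the unit made of N2, C6 and O7, and the two groups that flanked it are joined to each other.

How does the ring look at the saddle point? The optimised structure has N5-C1 at 1.73 Å and N2-C1 at 1.81 Å and N5-C6 at 1.53 Å at the saddle point of step 1. For the bonding itself we turn to bond orders. A word on what they are: the bond orders are of Wiberg's kind, in the IAO basis and the charges are IAO charges, at B3LYP-D3(BJ)/def2-SVP on the data set's geometries. On the three bonds that form or break the calculation finds N5-C1 with a bond order of 0.61 at the saddle point of step 1, N2-C1 with a bond order of 0.54 and N5-C6 with a bond order of 0.79. The remaining edge of the ring comes out as N2-C6 with a bond order of 1.43. We set these numbers beside the drawings and keep them as one still picture. Which of the two breaking bonds has given up the greater share of what it had in the reactant? We note the question and move on.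

The labels are carried from one step into the next, so that an atom has one label throughout. Where a molecule has several like atoms, which of them gets the label is our convention, no finding.

Now the second step, whose reactant side is the pair of molecules just drawn. In step 2 N5-C6 and C1-O7 form and N5-C1 breaks. At its saddle point the reacting atoms form a ring of four atoms, and this time they are C1, N5, C6 and O7. N2 stands outside this ring; O7 is in it. The edge that is drawn on both sides is C6-O7, double in the reactant and single in the product: C6-O7 drops to a single bond.

The product is one molecule, `[H]/N=C(\NO)OC=C`, with labels `[H]/[N:2]=[C:6](/[O:7][CH:1]=C)[NH:5]O`. C6 is its centre and carries three neighbours. N2 is doubly bonded to it and has its hydrogen. N5 is singly bonded to it and has its hydrogen and its hydroxyl group. O7 is singly bonded to it and bears the vinyl group at C1; the vinyl group stands on oxygen. The slashes in the drawing fix one arrangement about the carbon-nitrogen double bond, and we take it as drawn. There is no ring here either.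

How does this second ring look at its saddle point? The structure shows N5-C6 at 1.50 Å and C1-O7 at 1.81 Å and N5-C1 at 1.82 Å at the saddle point of step 2. In bond orders we get N5-C6 with a bond order of 0.84, C1-O7 with a bond order of 0.49 and N5-C1 with a bond order of 0.53. The carbon-oxygen edge of the ring appears as C6-O7 with a bond order of 1.24. Two molecules meet here; do they have other things to do with each other than this? We leave that unanswered as well.

What is the balance of bonds over the two steps? From the first structure to the last, by the labels: C1-O7 is there at the end and was not at the start; N2-C1 was there at the start and is not at the end; N5-C1 forms and breaks again on the way; N5-C6 breaks and forms again on the way.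

Now the heights. All energies here are electronic energies, without zero-point or thermal corrections, at B3LYP-D3/TZVP in the gas phase; a barrier counts from the side before its step, each molecule optimised on its own. The RGD1 data set reports no path followed from any of these saddle points at a DFT level: it tied each to its reaction by a trained classifier; the energies, at B3LYP-D3/TZVP, are the set's; the bond orders and charges, at B3LYP-D3(BJ)/def2-SVP on its geometries, are ours. The data set computed each step by itself, as a separate entry. Laying them end to end is our doing: one entry's product side is the next entry's reactant side, and its energies in the two entries agree within 0.05 kcal/mol. Nothing in the numbers says that a molecule would take this road. In kcal/mol, with the starting molecule at zero: step 1 climbs by 68.9 to 68.9 and ends at 15.9; step 2 climbs by 65.2 to 81.1 and ends at 21.1. Two measures stand side by side: the largest barrier is step 1's, 68.9 kcal/mol; the largest rise, 81.1 kcal/mol, runs from the starting molecule to step 2's saddle point: judged by electronic energy, no step of this chain is called the slowest. From the pair of molecules in the middle we look both ways: the way on from the products of step 1, 65.2 kcal/mol to get over step 2's saddle point, is higher than the way back, 52.9 kcal/mol to get over step 1's. On the last structure: the end of this chain lies 21.1 kcal/mol above the starting molecule. For the second saddle point, term by term: the products of step 1 lie 15.9 kcal/mol above the starting molecule; step 2's barrier is 65.2 kcal/mol; so its saddle point lies 81.1 kcal/mol above the starting molecule. On the top of this road: no point of this chain lies higher than the saddle point of step 2, 81.1 kcal/mol above the starting molecule. And as a rise: the largest rise of this chain, 81.1 kcal/mol, runs from the starting molecule to the saddle point of step 2.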